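`C[C:2]#[N+:4][N-:5][C:8](C(F)(F)F)=[CH2:1]`

Notes to self, straight from the drawing. A methyl group sits on C2, at one end of the open chain, and a trifluoromethyl group sits on C8, right next to the methylene end, C1, which carries two hydrogens. The reaction as drawn: `C[C:2]#[N+:4][N-:5][C:8](C(F)(F)F)=[CH2:1]>>C[C:2]1=[N:4][N:5]=[C:8](C(F)(F)F)[CH2:1]1`.

As drawn, from left to right, this step is a 1,5-electrocyclisation of an N-vinyl nitrile imine.

On the left stands one open-chain molecule, `[CH2:1]=[C:8]([N-:5][N+:4]#[C:2]C)C(F)(F)F`, whose heavy-atom backbone runs C2, N4, N5, C8, C1. It is drawn with a triple bond between C2 and N4, a formal plus charge on N4, a formal minus charge on N5, and a double bond between C8 and C1. On the right stands one molecule again, `CC1=NN=C(C(F)(F)F)C1`, with the same atoms as the left side. It is a neutral five-membered ring holding two adjacent nitrogens and three carbons.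

C2-C1 forms, joining the two ends of the chain, and it is the one new connection between atoms on the product side. No bond breaks outright, and no atom leaves. The rest of the redrawing is a change of drawn order. C2-N4 drops to a double bond. C8-C1 drops to a single bond. N5-C8 rises to a double bond. The formal charges on N4 and N5 are gone on the product side.

Energies, geometries and harmonic frequencies alike come from B3LYP-D3(BJ)/def2-SVP, gas phase; in this class one molecule becomes another; the two reaction energies told here are taken between the reactant and the product, each at its lowest located minimum, as the product side's energy less the reactant side's. This step has an electronic reaction energy of -36.1 kcal/mol; with zero-point energy it stands at -34.6 kcal/mol: a correction of +1.5 kcal/mol. The correction is a change in zero-point energy, the energy that every vibration keeps even at absolute zero: as many molecules leave as entered, and what changes is how stiff the vibrations are. Whatever the class, over 14,077 computed steps in which one molecule becomes another, the largest with 26 non-hydrogen atoms, the median correction is 0.0 kcal/mol, four in five from -0.9 kcal/mol to +1.8 kcal/mol; where no class is known, nothing is added to the electronic reaction energy; keep a margin of 1.8 kcal/mol. For the 133 steps counted in this class alone the correction has a median of +1.5 kcal/mol and spans +1.2 kcal/mol to +1.7 kcal/mol in four cases of five; the step told here stands inside that range. On a further step of the class the estimate of the reaction energy with zero-point energy is its electronic reaction energy plus 1.5 kcal/mol, give or take 0.3 kcal/mol, as far as that range reaches from the median; neither margin says how accurate a reaction energy is at this level: each measures the spread of the correction. Worked on this step, the rule by the count of molecules keeps -36.1 kcal/mol; computed: -34.6 kcal/mol; 1.5 kcal/mol apart, inside the count's margin of 1.8 kcal/mol. With the class's median, -36.1 kcal/mol plus 1.5 kcal/mol, the estimate for this step, -34.6 kcal/mol, meets the computed value to the tenth; the nearer estimate is the class's. On the same geometries the more reliable ωB97M-V/def2-TZVP gives this step an electronic reaction energy of -46.6 kcal/mol.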